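The step is drawn as `c1ccc(cc1)O[C@@:6](OC(C)(C)C)([O-:7])[NH2+:9][C@@H]1[C@H]2CN(C[C@H]21)c1nc2c(c(=O)c(C(=O)O)cn2C2CC2)cc1F.[nH:5]1[c:8](cccc1)=[O:10]>>c12c(=O)c(cn(C3CC3)c2nc(N2C[C@@H]3[C@@H]([C@H]3[NH:9][C@@:6](Oc3ccccc3)([OH:7])OC(C)(C)C)C2)c(c1)F)C(=O)O.[OH:10][c:8]1[n:5]cccc1`. In the substrate, C6 is a tetrahedral carbon bearing four heteroatoms: a tert-butoxy oxygen, a phenoxy oxygen, the negatively charged O7 and the positively charged N9. N9 carries H9 and a second hydrogen, and its remaining bond goes to a carbon of a three-membered ring in the fused bicyclic amine. In the pyridone, N5 bears H5 and is bonded to C8, which carries the carbonyl oxygen O10. Two bonds form, O7-H5 and H9-O10, and two break, N9-H9 and N5-H5. In the products, O7 is a hydroxyl oxygen on C6, N9 is a neutral amine nitrogen, O10 is a hydroxyl oxygen on the ring, and N5 carries no hydrogen.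

In kind, the step is a proton relay through 2-pyridone that turns a zwitterionic tetrahedral adduct into the neutral one.

The forecaster reasoned that two charges on atoms joined to one carbon should be poorly stabilised. It reasoned that neutralising them should release far more energy than the pyridone would cost in changing its form. The forecaster argued that zero-point and thermal terms should erode the barrier further, since both moving particles were hydrogens. The forecaster judged O7 the strongest base present, so H5 should move first. It thought O10 a weak base until the ring had lost H5. The forecaster expected H5 to be shared at the saddle point and closer to O7, and it expected H9 to stay mainly attached to N9.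

What do the two breaking bonds look like in the reactant? The calculation yields N9-H9 of length 1.06 Å at the reactant end and N5-H5 measuring 1.04 Å at the reactant end of the path. Which lengths do the four bonds have at the transition state? The optimised structure shows O7-H5 of length 1.44 Å and H9-O10 at 1.17 Å and N9-H9 at 1.34 Å and N5-H5 at 1.11 Å at the saddle. The forecast of 1.20 Å for O7-H5 is 0.24 Å shorter than the calculated value. At the pyridone oxygen, the guess of 1.45 Å for H9-O10 is 0.28 Å longer than the calculated value.

Wiberg bond orders were taken from GFN2-xTB. The forming bonds carry a bond order of 0.21 for O7-H5 in the transition structure and a bond order of 0.49 for H9-O10. The breaking bonds carry a bond order of 0.37 for N9-H9 and a bond order of 0.68 for N5-H5. The guess that H5 would move first and lie closer to O7, with H9 staying mainly on N9, did not hold: H9 leads at the saddle. Beyond the bonds to hydrogen, the saddle point shows a bond order of 1.22 for C6-O7 and a bond order of 1.32 for O10-C8.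

How large is the barrier, and where does the step finish? Behind structures and energies stands the neural network potential OrbMol v2. Values are gas-phase free energy (1 atm, 298 K, low modes treated after Grimme), measured from the minimum on the reactant side, where nothing else is named; in that minimum the molecules form one complex. The calculation arrives at a 1.3 kcal/mol barrier. The blind forecast of 3.0 kcal/mol for the barrier lies 1.7 kcal/mol over the calculated value. The reaction itself comes to a -2.1 kcal/mol reaction energy from the first minimum to the last, with the products together as one complex. The path began from one starting conformer. The potential imitates ωB97M-V with def2-TZVPD. The energy of the saddle point was lowered by three tenths of a kcal/mol, to agree with DFT on related steps.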